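In the step `O=[C:2]1[O:9][C@H:1]2[CH:5]=[CH:10][C@:8]1(C(F)(F)F)[CH:3]=[C:7]2c1ncco1>>O=[C:2]=[O:9].FC(F)(F)[c:8]1[cH:10][cH:5][cH:1][c:7](-c2ncco2)[cH:3]1`, a trifluoromethyl group sits on the bridgehead C8 and an oxazole ring, joined through the carbon between its oxygen and nitrogen, sits on C7, next to the other bridgehead, C1.

As drawn, from left to right, this step is a retro-Diels-Alder loss of carbon dioxide from the bicyclic adduct of a 2-pyrone and an alkyne.

The reactant is a bicyclic lactone in which three bridges of two atoms each link C1 and C8. The first bridge is the ester unit, with the ring oxygen O9 bonded to C1 and the carbonyl carbon C2 bonded to C8. The second bridge consists of the alkene carbons C5 and C10, with C5 attached to C1 and C10 attached to C8. The third consists of the alkene carbons C7 and C3, with C3 attached to C8. C1 carries a hydrogen, whereas C8 has none, and both bridgeheads are drawn as stereocentres. The product side holds two molecules: carbon dioxide, which contains C2 and O9, and a disubstituted benzene whose ring runs through C8, C10, C5, C1, C7 and C3, with C3 lying between the two substituted carbons. C8-C2 breaks, and C1-O9 breaks. O9-C2 rises to a double bond. No pair of atoms is bonded on the product side that is unbonded in the reactant. C8-C10, C8-C3, C5-C1 and C1-C7, drawn single in the reactant, are bonds of the benzene ring in the product, as are C10-C5 and C3-C7, drawn double in the reactant. The product side has no stereocentre.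

Both levels are run on one set of geometries, from B3LYP-D3(BJ)/def2-SVP; reaction energies are differences between the separate, relaxed molecules of the two sides; the energies are electronic, in the gas phase.

From B3LYP/def2-SVP to B3LYP-D3(BJ)/def2-SVP this step's reaction energy goes from -55.1 kcal/mol to -48.7 kcal/mol: a shift of +6.4 kcal/mol.

Within the class, over 367 counted steps, the same change of level shifts the reaction energy by +5.7 kcal/mol in the median, by +5.4 kcal/mol to +6.4 kcal/mol in eight of ten; among those counted, this step lies at the upper end of that span.

On a further step of the class, its reaction energy at B3LYP/def2-SVP plus 5.7 kcal/mol stands for the one at B3LYP-D3(BJ)/def2-SVP, allowing 0.7 kcal/mol (how far that span reaches from its median); it is the shift's spread that the margin measures: how near either level comes to the true value is another matter.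

On this step: -55.1 kcal/mol plus 5.7 kcal/mol gives -49.4 kcal/mol, against -48.7 kcal/mol at B3LYP-D3(BJ)/def2-SVP; the difference, 0.7 kcal/mol, is inside the margin.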